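A: The forecaster had the structures, the bonds that change, the level and the medium, and it saw no number from the calculation. The step as drawn is `c1([CH:6]=[CH2:1])nc2c(C)cccc2n1OCC=C.C[N:8]([CH2:3])C>>n1c(n(OCC=C)c2c1c(ccc2)C)[CH:6][CH2:1][CH2:3][N:8](C)C`.

B: What can be read off the drawing?

A: C3 of the dimethylaminomethyl radical bears the unpaired electron and is bonded to N8. C1 is the methylene end of the vinyl group, and C6 joins that group to the ring. C1-C3 forms and C6-C1 falls to a single bond. In the product the unpaired electron stands on C6. What happens here is an attack of a carbon radical on the methylene end of a vinyl arene.

B: What did the forecaster make of the two partners?

A: The forecaster reasoned that the lone pair on N8 would make the radical strongly nucleophilic. It expected the ring carbon bearing the vinyl group to act as an acceptor, much like an imine carbon. The forecaster thought the alkoxy group on the ring nitrogen would add inductive withdrawal. Charge transfer from the radical into the alkene and conjugation developing at C6 should then help the transition state.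

B: Would that remove the barrier altogether?

A: The forecaster expected a small intrinsic barrier. It reasoned that the radical would lose its own stabilization on bonding, so the barrier should stay above zero. The forecaster assumed that the partners would give up part of their binding on reaching the right approach.

B: And the forming bond at the saddle point?

A: The forecaster judged that an exothermic step with a low barrier should have an early transition state. It expected C1-C3 to be long there.

B: So what does the calculation say about the height?

A: Both energies and geometries stem from OrbMol v2, a neural network potential. For the energies, numbers mean gas-phase electronic energy, counted from the partners' complex. The calculation returns a barrier of 1.7 kcal/mol. The blind forecast of 6.5 kcal/mol for the barrier turned out 4.8 kcal/mol too high. Just one starting conformer and arrangement of the partners was followed.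

B: And the energy of the whole step?

A: Next comes a reaction energy that comes to -25.0 kcal/mol between the two end minima.

B: Now the geometry. What about the drawn double bond?

A: The optimised structures have C6-C1 measuring 1.33 Å at the start of the path, C6-C1 measuring 1.35 Å in the transition structure and C6-C1 measuring 1.48 Å at the product end of the path.

B: And the nitrogen-carbon bond of the radical?

A: That bond shows N8-C3 of length 1.38 Å at the reactant end, N8-C3 measuring 1.36 Å at the saddle and N8-C3 measuring 1.45 Å at the product end of the path.

B: Which leaves the new bond.

A: The new bond shows C1-C3 of length 1.55 Å at the path's end and C1-C3 measuring 2.42 Å at the transition state. The forecast of 2.32 Å for C1-C3 lay 0.10 Å too short. The potential aims to copy ωB97M-V/def2-TZVPD.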